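`O=[C:3]=[CH:8]Br.C1CCC(C[CH:7]=[O:6])C1`

Two bonds have to be made here: C8-C7 forms and C3-O6 forms. In the same step C8-C3 drops to a single bond and C7-O6 drops to a single bond. Drawn out, that takes the bromine compound `O=[C:3]=[CH:8]Br` and the aldehyde `[O:6]=[CH:7]CC1CCCC1` to `O=[C:3]1[O:6][C@H:7](CC2CCCC2)[C@@H:8]1Br`, whose ring holds C3, C8, C7 and O6, four atoms in all. The carbonyl oxygen stays on C3, the bromine stays on C8, and the cyclopentylmethyl group ends up on C7.

For anyone who wants to make this ring, the practical matter is the height of the climb and how much that number depends on the level used. The saddle point and the minima on both sides were optimised at B3LYP-D3(BJ)/def2-SVP, in gas phase; every other level here is a single point on those structures. What barrier does the geometry's own level give? What does the reaction energy come to? How far does the barrier shift at each other level?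

What follows is electronic energy at B3LYP-D3(BJ)/def2-SVP in the gas phase wherever nothing else is named, with each barrier counted from the complex of the two partners. The ring closure comes out with a 20.8 kcal/mol barrier in electronic energy above the complex of the two partners at B3LYP-D3(BJ)/def2-SVP in the gas phase. For the step as a whole the calculation has a reaction energy in electronic energy between the minima at the two ends of the path at B3LYP-D3(BJ)/def2-SVP in the gas phase that comes to -29.5 kcal/mol.

Take the basis set next and keep the functional. This level yields a 19.1 kcal/mol barrier in electronic energy above the complex of the two partners at B3LYP-D3(BJ)/6-31G(d)//B3LYP-D3(BJ)/def2-SVP in the gas phase. The step as a whole then carries a reaction energy in electronic energy between the minima at the two ends of the path at B3LYP-D3(BJ)/6-31G(d)//B3LYP-D3(BJ)/def2-SVP in the gas phase that comes to -30.7 kcal/mol. In electronic energy in the gas phase, the change from B3LYP-D3(BJ)/def2-SVP to B3LYP-D3(BJ)/6-31G(d)//B3LYP-D3(BJ)/def2-SVP lowers the barrier, counted from the complex of the two partners, by 1.7 kcal/mol.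

The next level keeps that basis set and leaves the dispersion term off. Now the ring closure has a 20.5 kcal/mol barrier in electronic energy above the complex of the two partners at B3LYP/6-31G(d)//B3LYP-D3(BJ)/def2-SVP in the gas phase. The whole step stands at a reaction energy in electronic energy between the minima at the two ends of the path at B3LYP/6-31G(d)//B3LYP-D3(BJ)/def2-SVP in the gas phase that comes to -30.0 kcal/mol. In electronic energy in the gas phase, the change from B3LYP-D3(BJ)/def2-SVP to B3LYP/6-31G(d)//B3LYP-D3(BJ)/def2-SVP moves the barrier, counted from the complex of the two partners, by 0.4 kcal/mol, which counts as about the same.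

Now back to the original basis set with another functional. The ring closure here shows an 18.2 kcal/mol barrier in electronic energy above the complex of the two partners at PBE0-D3(BJ)/def2-SVP//B3LYP-D3(BJ)/def2-SVP in the gas phase. For the whole step there is a reaction energy in electronic energy between the minima at the two ends of the path at PBE0-D3(BJ)/def2-SVP//B3LYP-D3(BJ)/def2-SVP in the gas phase that comes to -38.1 kcal/mol. In electronic energy in the gas phase, the change from B3LYP-D3(BJ)/def2-SVP to PBE0-D3(BJ)/def2-SVP//B3LYP-D3(BJ)/def2-SVP lowers the barrier, counted from the complex of the two partners, by 2.6 kcal/mol.

The last level changes both functional and basis set. Its figure for the ring closure is a 24.2 kcal/mol barrier in electronic energy above the complex of the two partners at ωB97X-D/def2-TZVP//B3LYP-D3(BJ)/def2-SVP in the gas phase. The whole step comes with a reaction energy in electronic energy between the minima at the two ends of the path at ωB97X-D/def2-TZVP//B3LYP-D3(BJ)/def2-SVP in the gas phase that comes to -31.4 kcal/mol. In electronic energy in the gas phase, the change from B3LYP-D3(BJ)/def2-SVP to ωB97X-D/def2-TZVP//B3LYP-D3(BJ)/def2-SVP raises the barrier, counted from the complex of the two partners, by 3.4 kcal/mol.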